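`COc1ccc([C:3]([CH:1]=[CH2:9])=[CH2:2])cc1.N#C[C:7]#[CH:4]>>COc1ccc([C:3]2=[CH:1][CH2:9][CH:4]=[C:7](C#N)[CH2:2]2)cc1`

`C[C:3]([CH:1]=[CH2:9])=[CH2:2].N#C[C:7]#[CH:4]>>C[C:3]1=[CH:1][CH2:9][CH:4]=[C:7](C#N)[CH2:2]1`

Read from left to right, both reactions drawn here are of one class: each is a Diels-Alder reaction with an alkyne as the dienophile.

What stays the same in the 4-methoxyphenyl member and the methyl member is the dienophile and the frame of reacting atoms. The dienophile in both is a terminal alkyne: C4 carries a hydrogen, and C7 carries a cyano group. The diene in both is a chain of four carbons, C9, C1, C3 and C2, with the double bonds C9-C1 and C3-C2 at its two ends. Two bonds form, C9-C4 and C2-C7, and as drawn no bond breaks. C1-C3 rises to a double bond, C9-C1 and C3-C2 each drop to a single bond, and C4-C7 drops from a triple bond to a double bond.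

The one group that is changed stands on C3. In the 4-methoxyphenyl member it is a benzene ring with a methoxy group para to the point of attachment; in the methyl member it is a methyl group. C3 is an inner carbon of the diene and forms neither of the two new bonds, but it is bonded directly to C2, which does. The product of each member is a six-membered carbon ring with the double bonds C1-C3 and C4-C7, and these are separated by the methylene carbons C9 and C2. C2 lies between C3 and C7, so the changed group and the cyano group stand on ring atoms linked through C2.

Both kinds of energy are computed on one set of geometries, optimised at B3LYP-D3(BJ)/def2-SVP, with the harmonic frequencies from there; gaps of 1.0 kcal/mol or less are left uncalled; for either member a barrier is the height above the separated molecules; the level and the medium stay the same throughout: B3LYP-D3(BJ)/def2-SVP, in the gas phase; 298.15 K and 1 atm, ideal gas, are the conditions of the free energies; at the saddle point the two molecules move as one: of two molecules' translation and rotation only one molecule's is left, and the free energy counts that loss where the electronic energy does not.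

The 4-methoxyphenyl member's barrier stands at 11.4 kcal/mol and the methyl member's at 13.8 kcal/mol in electronic energy; the gap is 2.4 kcal/mol, and the lower barrier is the 4-methoxyphenyl member's.

The 4-methoxyphenyl member comes to a barrier of 23.5 kcal/mol in free energy, the methyl member to one of 25.2 kcal/mol; the gap is 1.7 kcal/mol, and the lower barrier is the 4-methoxyphenyl member's.

With the change of the kind of energy the 4-methoxyphenyl member's barrier moves by +12.1 kcal/mol and the methyl member's by +11.4 kcal/mol: the gap (the methyl member's barrier less the 4-methoxyphenyl member's) goes from +2.4 kcal/mol to +1.7 kcal/mol and so moves by 0.7 kcal/mol.

For the 215 pairs counted in this class, which 239 reactions make up, by size, the median move is 12.5 kcal/mol for a barrier and 0.4 kcal/mol for a gap, and eight gaps of ten move by 0.7 kcal/mol or less; taken over the 138 pairs whose gap is called in electronic energy: the same order in free energy in 126, the other order in none, too close to call in 12; this pair is among those counted.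

If a further pair of this class is in question, the gap in electronic energy stands for the gap in free energy, give or take 0.7 kcal/mol in eight cases of ten; the barriers themselves move at least twice as far: 12.5 kcal/mol in the median against 0.4 kcal/mol; these numbers leave aside how near the harmonic treatment comes to the truth.

The gap of this pair moves by 0.7 kcal/mol, which lies within the 0.7 kcal/mol that covers eight cases of ten; the order of the two holds, with the 4-methoxyphenyl member the lower in electronic energy as in free energy.

How often such an estimate holds was counted on some computed cases of the class; for further cases it may hold less often.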